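Notes, reading the drawing from the reacting atoms outward: the left side is `CCO/[CH:5]=[CH:8]/[CH2:1][N:6]=[N+:4]=[N-:2]`, with an ethoxy group on C5 and the azide attached to the methylene carbon C1 through N6. The right side is `CCO[C@H:5]([CH:8]=[CH2:1])[N:2]=[N+:4]=[N-:6]`, with the azide attached through N2 to C5, the carbon bearing the ethoxy group.

The step drawn here, read from left to right, is a [3,3]-sigmatropic shift of an allylic azide (Winstein rearrangement).

Each side is a single neutral molecule, and the two are isomers. On the left, the ethoxy group and the azide-bearing methylene stand trans across the C5-C8 double bond. N2-C5 is the new bond on the product side: it joins the terminal azide nitrogen N2 to C5. N6-C1 breaks, which detaches the azide from the methylene carbon. C1-C8 rises to a double bond, and C8-C5 drops to a single bond. C1 is now the terminal carbon of a vinyl group, and that vinyl group is attached to C5 through C8. The azide's formal negative charge is drawn on N2 in the reactant and on N6 in the product, where N6 is the free terminal nitrogen. C5 is a stereocentre in the product, drawn as one enantiomer.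

Both reaction energies are differences between the reactant and the product, each at its lowest located minimum, product side less reactant side; the geometries, the harmonic frequencies and the energies all come from one level, B3LYP-D3(BJ)/def2-SVP in the gas phase; throughout this class one molecule becomes another. The correction of this step is -0.4 kcal/mol: its reaction energy is 2.3 kcal/mol in electronic energy and 1.9 kcal/mol with zero-point energy. With the count of molecules unchanged no vibration is won from free motion or lost to it; each vibration holds zero-point energy even at absolute zero, and the correction comes from how stiff the vibrations are on either side. Over 14,077 computed steps of every class in which one molecule becomes another (up to 26 non-hydrogen atoms), the middle one of the corrections is 0.0 kcal/mol; four in five stay between -0.9 kcal/mol and +1.8 kcal/mol; for any such step of a class not counted here the electronic reaction energy stands as the estimate; margin 1.8 kcal/mol. Counting this class alone, 108 steps give a median correction of -0.5 kcal/mol, four in five between -0.9 kcal/mol and -0.3 kcal/mol; this step's own correction lies inside that range. Knowing the class sharpens the estimate: take 0.5 kcal/mol off the electronic reaction energy of a further step to reach the one with zero-point energy, margin 0.4 kcal/mol (how far that range reaches from its median); such a margin covers the correction alone and says nothing of how accurate either reaction energy is. Here the rule by the count of molecules leaves 2.3 kcal/mol as it stands, and the calculation gives 1.9 kcal/mol: a gap of 0.4 kcal/mol, inside that rule's margin of 1.8 kcal/mol. The class's rule on this step: 2.3 kcal/mol less 0.5 kcal/mol gives 1.8 kcal/mol, 0.1 kcal/mol from the computed 1.9 kcal/mol, inside the class's margin of 0.4 kcal/mol; of the two the class's rule lands nearer.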